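`C/[C:9](O)=[CH:7]/[C:4](O)=[CH:3]\C`

Which of the bonds C9-C3, C4-C3, C4-C7 and C9-C7 have to be made, and which changed, in `C/[C:9](O)=[CH:7]/[C:4](O)=[CH:3]\C>>C[C:9]1(O)[CH:7]=[C:4](O)[CH:3]1C`? In this step, as in every member of its class, a carbon-carbon bond forms, a carbon-carbon single bond becomes a double bond and two carbon-carbon double bonds become single bonds; the members are steps that start from one molecule, all from a public data set and recomputed here. For the class it counts which bonds change and which of them share an atom, nothing else in the molecule; no member has more than 10 non-hydrogen atoms.

What is the starting molecule? It is an open chain of four carbons in the order C9, C7, C4, C3, with double bonds at C9-C7 and C4-C3 and a single bond at C4-C7 between them.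

What do the reacting atoms carry? C9, at one end, has a methyl group and a hydroxy group. C7 has a hydrogen. C4 has a hydroxy group. C3, at the other end, has a hydrogen and a methyl group. Both hydroxy groups stand on doubly bonded carbons, C9 and C4.

Where does the new bond go? C9-C3 forms between the two chain ends and joins the chain to itself.

What becomes of the other three bonds? C9-C7 drops to a single bond. C4-C3 drops to a single bond. C4-C7 rises to a double bond.

What is new in the product? It has a four-membered carbon ring, with C9 now a saturated carbon bearing a hydroxy group and a methyl group, and C3 a saturated carbon bearing a methyl group and a hydrogen. The ring's double bond carries the hydroxy group of C4 and the hydrogen of C7.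

Both barriers are electronic energies in the gas phase, counted from the minimum at the reactant end of the path, on geometries from B3LYP-D3(BJ)/def2-SVP. At B3LYP-D3(BJ)/def2-SVP this step's barrier is 52.0 kcal/mol, at ωB97M-V/def2-TZVP 53.7 kcal/mol: a move by +1.7 kcal/mol. Of its class 388 steps are computed alike: for them that move has a median of +1.2 kcal/mol, and eight of ten lie between -0.1 kcal/mol and +2.5 kcal/mol: this step lies inside that span. The class's median move, +1.2 kcal/mol, is smaller than the allowance, so it is the allowance that counts; for a next step of this class computed alike, add the class's median to its barrier at B3LYP-D3(BJ)/def2-SVP and allow 1.3 kcal/mol either way for the barrier at ωB97M-V/def2-TZVP: eight of ten or more of the counted steps lay inside. Taken as it is, this step's barrier at B3LYP-D3(BJ)/def2-SVP misses the one at ωB97M-V/def2-TZVP by 1.7 kcal/mol; adding the median gives 53.2 kcal/mol and leaves 0.5 kcal/mol: within the allowance. The 388 steps counted include this step.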